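`COC(=O)[C:5]#[N+:1][O-:7].C1CC[C:3](=[S:9])CC1`

How does this nitrile oxide join the thiocarbonyl group to make a new ring, and how high is the barrier on the way?

Let us take it slowly and begin with the bonds that have to be made: C5-S9 and O7-C3, both new, in the reaction `COC(=O)[C:5]#[N+:1][O-:7].C1CC[C:3](=[S:9])CC1>>COC(=O)[C:5]1=[N:1][O:7][C:3]2(CCCCC2)[S:9]1`.

The step drawn here, read from left to right, is a 1,3-dipolar cycloaddition of a nitrile oxide to a thiocarbonyl group.

Now read the left side with me, one molecule at a time. In `COC(=O)[C:5]#[N+:1][O-:7]`, C5 carries the ester group and is joined by a triple bond to N1. N1 bears the positive formal charge, and O7, bonded to N1, bears the negative one. So C5 and O7 are the two ends of a chain of three atoms, and each of these ends takes on a new partner.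

The second molecule, `C1CC[C:3](=[S:9])CC1`, is a six-membered carbon ring with a double bond out to a sulfur atom. That ring carbon is C3 and the sulfur is S9. S9-C3 drops to a single bond. C5-N1 is drawn as a triple bond on the left and as a double bond on the right.

The product `COC(=O)[C:5]1=[N:1][O:7][C:3]2(CCCCC2)[S:9]1` carries a five-membered ring that shares one carbon with the six-membered ring. The shared carbon is C3, now bonded to both O7 and S9. The ester group stays on C5 on both sides of the arrow, and the six-membered ring keeps all its carbons.

We need two conventions in place before going along the path. For all that comes, energies are given in electronic energy at B3LYP-D3(BJ)/def2-SVP in the gas phase and a barrier is counted from the complex of the two partners, unless something else is named. Likewise, the charges are IAO charges and the bond orders are of Wiberg's kind, in the IAO basis.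

Now look at the two pairs of atoms that have to be joined, C5 with S9 and O7 with C3. 2% into the stretch of the path in which the bonds change, the electronic energy at B3LYP-D3(BJ)/def2-SVP in the gas phase stands at 6.3 kcal/mol above the complex of the two partners; C5-S9 is 2.80 Å long (bond order 0.06), O7-C3 is 2.72 Å long (0.05).

How high is the top of the path? The calculation finds a barrier of 9.4 kcal/mol in electronic energy above the complex of the two partners at B3LYP-D3(BJ)/def2-SVP in the gas phase. Beside it stands a barrier of 10.5 kcal/mol in electronic energy above the complex of the two partners at ωB97M-V/def2-TZVP//B3LYP-D3(BJ)/def2-SVP in the gas phase.

Where on the path does the transition state lie? 32% of the stretch of the path in which the bonds change lies before the transition state.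

And how far have the two forming bonds come at that transition state? At the transition state the two forming bonds stand, on average, at 22% of their change in bond order; under 40% counts as early and over 60% as late, so it is early; the per cent of the stretch measures something else, the place on the way. The path runs in one stage.

Turn once more to C5-S9 and O7-C3, this time on the product side of the transition state. 77% into the stretch of the path in which the bonds change, the electronic energy at B3LYP-D3(BJ)/def2-SVP in the gas phase stands at 10.2 kcal/mol below the complex of the two partners; C5-S9 is 1.98 Å long (bond order 0.86), O7-C3 is 1.88 Å long (0.62).

At 77% of that stretch the path is not yet at its end: the energy there lies 23.7 kcal/mol above the minimum at the product end of the path. The step has a -33.9 kcal/mol reaction energy in electronic energy between the minima at the two ends of the path at B3LYP-D3(BJ)/def2-SVP in the gas phase. This step's reaction energy is better taken from ωB97M-V/def2-TZVP, which on the same geometries gives -43.8 kcal/mol.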